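Which bonds have to be made and broken in `c1ccc([C:2]2=[N:5][C@H:8](c3ccccn3)[CH2:9]2)cc1>>c1ccc([C:2](/[N:5]=[CH:8]\c2ccccn2)=[CH2:9])cc1`? One bond breaks outright, C9-C8, and no new connection between atoms forms. The other three bonds that change join atoms that stay joined: C9-C2 rises to a double bond, N5-C8 rises to a double bond, and C2-N5 drops to a single bond.

The step drawn here, read from left to right, is a four-electron ring opening of a 1-azetine.

What is the molecule on the left? It is a four-membered ring of three carbons and one nitrogen, and that ring holds one carbon-nitrogen double bond. Its atoms, taken in order, are C2, N5, C8 and C9, and C9 is bonded back to C2. The double bond as drawn is C2-N5.

What does each of these atoms carry? C2 carries a phenyl group. N5 carries no group at all: its bonds go to C2 and C8. C8 carries one hydrogen and a pyridine ring, attached through the ring carbon next to the pyridine nitrogen, and C8 is drawn as a stereocentre. C9 is a methylene carbon, with two hydrogens and no other group.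

What is the molecule on the right? It is an open chain that runs C9, C2, N5, C8. C9 is now a terminal methylene group, double-bonded to C2. C2 still carries the phenyl group and is singly bonded to N5. N5 is double-bonded to C8, and C8 still carries its hydrogen and the pyridine ring, but it is drawn as a stereocentre no longer. The chain therefore has two double bonds, one carbon-carbon and one carbon-nitrogen, joined through C2-N5.

Which groups stand at the bond that breaks? At one end of C9-C8 sits the pyridine ring, directly on C8. At the other end, C9 has two hydrogens, and the phenyl group stands on its neighbour C2. The phenyl group and the pyridine ring appear unchanged on both sides of the reaction, and none of their bonds is among those that change.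

A bond's progress is the share made of its change in Wiberg bond order from end to end of the path; the energies, electronic, in the gas phase, at B3LYP-D3(BJ)/def2-SVP, count from the minimum at the reactant end of the path. The step has a barrier of 34.7 kcal/mol and a reaction energy of -1.5 kcal/mol. The saddle point has C9-C8 at 2.16 Å (bond order 0.52). There the breaking bond has come 49% of its way; in its class, 284 steps computed alike, the median is 46% and eight of ten lie between 44% and 50%: this step lies at the upper edge of that span, within a point of its end. Up to a reaction energy of -6.2 kcal/mol, their median, these steps make up the more downhill half, with saddle points at a median of 45%; the other half at 47%: in this class the bonds have come less far at the saddle points of the more downhill steps; this step is of the less downhill half. Over 87 classes computed alike the classes' saddle points lie at a median of 27% in the most downhill third of the classes, by their median reaction energies (-107.9 kcal/mol to -31.5 kcal/mol), of 39% in the middle third and of 51% in the third at the uphill end (-9.5 kcal/mol to +39.7 kcal/mol); this step's class, at -6.2 kcal/mol, stands in the last third; for related steps textbooks know this direction, the more downhill the earlier the saddle point, as the Hammond postulate. In this step's class the bonds have come within 4 points of the class's median in eight of ten or more of the steps: so much to allow for on a next step of the class; less far the more downhill that next step is. With the geometries unchanged, a better level, ωB97M-V/def2-TZVP, gives this step a barrier of 39.2 kcal/mol and a reaction energy of +3.5 kcal/mol. In electronic energy the step is therefore uphill, not downhill. At ωB97M-V/def2-TZVP the median reaction energy for this step's class would be about -1 kcal/mol in place of -6.2 kcal/mol.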